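The forecaster thought first of the short chain that links the two unsaturated ends of the molecule. The step as drawn is `C/[CH:5]=[CH:4]/COC/[CH:6]=[CH:7]/[CH:1]=[CH:8]/Cl>>C[C@@H:5]1[C@H:4]2COC[C@@H:6]2[CH:7]=[CH:1][C@@H:8]1Cl`. As drawn, from left to right, this step is an intramolecular Diels-Alder reaction.

The structures can be read as follows. The alkene C4-C5 carries a methyl group on C5. From C4 a chain runs through a methylene, the oxygen and a second methylene to C6, and from C6 the diene continues through C7 and C1 to C8, which carries the chlorine. Two bonds form, C6-C4 and C8-C5. C7-C1 rises to a double bond, while C6-C7, C1-C8 and C4-C5 each drop to a single bond. The product holds a six-membered ring of carbons fused to a five-membered ring that contains the oxygen.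

The forecaster reasoned that a tether of three atoms would have to span to the diene end at a steep angle. That span should raise the barrier above an intermolecular case. The forecaster argued that the intramolecular closure would spare the entropic cost of bringing two molecules together. The forecaster reasoned that neither the unactivated alkene nor the chlorine at the diene terminus would polarize the reaction strongly. A barrier in the range of unactivated intramolecular cases was therefore expected. The forecaster expected the two new bonds to be unequal at the saddle point. C6-C4 should be the shorter of the two, since it would close the tethered ring at the diene carbon next to the chain. C8-C5 should be the longer, since it would have to reach across and the methyl group would interfere with the chlorine. The forecaster assumed a concerted, exothermic reaction and judged the transition state to be central.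

The transition state on this path has the trans shape. The path has a single stage. The optimised saddle point has C6-C4 at 2.12 Å at the transition state. The forecast of 2.15 Å for C6-C4 turned out 0.03 Å too long, which counts as a hit. At the chlorine-bearing end, the same structure has C8-C5 at 2.38 Å, and the forecast of 2.45 Å for C8-C5 turned out 0.07 Å too long, which counts as a hit. The path closes on C6-C4 at 1.54 Å at the product end of the path and C8-C5 at 1.57 Å.

The electronic side of the same geometry comes next. The charges are IAO charges and the bond orders are of Wiberg's kind, in the IAO basis, at B3LYP-D3(BJ)/def2-SVP. The saddle point carries a bond order of 0.39 for C6-C4 at the transition state and a bond order of 0.32 for C8-C5. Within the diene segment, the same point has a bond order of 1.39 for C7-C1, a bond order of 1.44 for C6-C7 and a bond order of 1.49 for C1-C8. The alkene that bears the methyl group stands at a bond order of 1.47 for C4-C5. C6-C4 has made 39% of its change in bond order, and C8-C5 has made 33% of its change in bond order. On average the two forming bonds stand at 36% of their change in bond order. On the place of the saddle point along the path, the blind forecast that the transition state would be central does not hold: this is an early transition state.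

The energies remain. The level is ωB97M-V/def2-TZVP//B3LYP-D3(BJ)/def2-SVP in the gas phase, the energies are given in free energy (harmonic, 1 atm) and a barrier is counted from the reactant at its lowest located minimum, unless something else is named. For the step as a whole, the calculation has a reaction energy that comes to -27.4 kcal/mol between the reactant and the product, each at its lowest located minimum, in free energy (harmonic, 1 atm) at ωB97M-V/def2-TZVP//B3LYP-D3(BJ)/def2-SVP in the gas phase. On the medium, at B3LYP-D3(BJ)/def2-SVP, in electronic energy, the SMD (solvation model based on density) continuum model of toluene in place of the gas phase moves the barrier, counted from the reactant at its lowest located minimum, by 0.5 kcal/mol: the two values count as about the same. Likewise, at B3LYP-D3(BJ)/def2-SVP, in electronic energy, the SMD (solvation model based on density) continuum model of acetonitrile in place of the gas phase moves the barrier, counted from the reactant at its lowest located minimum, by 0.2 kcal/mol: the two values count as about the same. For the height of the barrier itself, five methods stand side by side. On the geometries optimised at B3LYP-D3(BJ)/def2-SVP, the saddle point's and those of the minima on both sides, the barrier in free energy (harmonic, 1 atm) above the reactant at its lowest located minimum in the gas phase comes to 27.9 kcal/mol at B3LYP-D3(BJ)/def2-SVP, 32.8 kcal/mol at M06-2X/def2-TZVP, 27.8 kcal/mol at PBE0-D3(BJ)/def2-TZVP, 31.5 kcal/mol at ωB97X-D/def2-SVP and 32.8 kcal/mol at ωB97M-V/def2-TZVP. The blind forecast of 29.0 kcal/mol for the barrier in free energy (harmonic, 1 atm) above the reactant at its lowest located minimum at ωB97M-V/def2-TZVP//B3LYP-D3(BJ)/def2-SVP in the gas phase turned out 3.8 kcal/mol too low.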